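`[CH:1]#[N+:5][S-:2].C[C:9](C)=[CH:8]c1ccccc1>>C[C:9]1(C)[CH:1]=[N:5][S:2][C@@H:8]1c1ccccc1`

`[CH:1]#[N+:5][S-:2].C[C:9](C)=[CH:8]CC#N>>C[C:9]1(C)[CH:1]=[N:5][S:2][C@@H:8]1CC#N`

Taken from left to right as drawn, the one reaction is a 1,3-dipolar cycloaddition of a nitrile sulfide to an alkene and so is the other.

Same in both, the phenyl member and the cyanomethyl member: the left-hand side is two separate molecules. One is the nitrile sulfide, a chain of C1, N5 and S2, with one hydrogen on C1, a formal plus on N5 and a formal minus on S2. The other is an alkene with its double bond between C9 and C8; C9 carries two methyl groups, C8 one hydrogen and the group that varies. Each right-hand side is a single molecule with a five-membered ring. Ring sequence: C9, C1, N5, S2, C8, closing back on C9. New on the right-hand side are C1-C9 and S2-C8, two bonds that the left-hand side lacks. C1-N5 is triple on the left-hand side and double on the right-hand side; C9-C8 is double on the left-hand side and single on the right-hand side. The formal charges on N5 and S2 are gone. Every atom pair bonded on the left-hand side is still bonded on the right-hand side.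

The one changed group stands on C8, an atom whose bonds change, on both sides. In the phenyl member it is a phenyl ring, attached to C8 through one ring carbon. In the cyanomethyl member a methylene carbon is attached to C8, and the cyano group is attached to that methylene, one atom away from C8.

The same structures, those optimised in the gas phase, are used in both media; the reaction energies compared are electronic ones, from the single level B3LYP-D3(BJ)/def2-SVP; one definition serves both members: right-hand side less left-hand side, taken between the separate, relaxed molecules of the two sides; reaction energies are ranked with their signs, the more negative being the lower, and not ranked at 1.0 kcal/mol or less apart. The phenyl member's reaction energy in the gas phase amounts to -43.5 kcal/mol, the cyanomethyl member's to -44.7 kcal/mol, so that the cyanomethyl member lies 1.2 kcal/mol lower. In a conductor-like polarizable continuum model of toluene the phenyl member shows a reaction energy of -42.5 kcal/mol, the cyanomethyl member one of -43.3 kcal/mol; the two differ by 0.8 kcal/mol: too close to call. Subtracting the phenyl member's reaction energy from the cyanomethyl member's gives the energy of a formal exchange: the cyanomethyl member's reaction forwards, the phenyl member's backwards. On going from the gas phase to the conductor-like model of toluene the reaction energy of the phenyl member shifts by +1.0 kcal/mol, the one of the cyanomethyl member by +1.4 kcal/mol; the difference between the two changes by 0.4 kcal/mol, from -1.2 kcal/mol to -0.8 kcal/mol. For 1,131 pairs from 621 reactions of the class, 0.4 kcal/mol is the median size of a difference's change, 1.4 kcal/mol that of a reaction energy's shift; in eight pairs out of ten the change is 0.8 kcal/mol or less; ranking is possible in the gas phase for 879 pairs: in the conductor-like model of toluene the ranking comes out the same in 854, opposite in 1, too close to call in 24; that count includes this pair. If the pair is a new one of this class, the difference in the conductor-like model of toluene can be put equal to the one in the gas phase, a rule that is off by 0.8 kcal/mol or less eight times out of ten; the ranking is kept in 854 of 879 ranked pairs; for a single reaction energy the median shift is 1.4 kcal/mol, two times the difference's 0.4 kcal/mol or more; what is measured is the change of medium, not the error of the continuum model. In this pair the difference changes by 0.4 kcal/mol, within the rule's 0.8 kcal/mol; the ranking that can be given in the gas phase, with the cyanomethyl member lower, is too close to call in the conductor-like model of toluene.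

How often such an estimate holds was counted on some computed cases of the class; for further cases it may hold less often.

With the geometries unchanged, a better level, ωB97M-V/def2-TZVP, gives gas-phase reaction energies of -51.5 kcal/mol for the phenyl member and -52.1 kcal/mol for the cyanomethyl member.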